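`Cl[C:7]#[N+:9][O-:1].CC(=O)[C:8]1=[CH:5]CCCC1>>CC(=O)[C@:8]12CCCC[C@H:5]1[O:1][N:9]=[C:7]2Cl`

`Cl[C:7]#[N+:9][O-:1].CO[C:8]1=[CH:5]CCCC1>>CO[C@:8]12CCCC[C@H:5]1[O:1][N:9]=[C:7]2Cl`

Each of the two reactions drawn here, read from left to right, is a 1,3-dipolar cycloaddition of a nitrile oxide to an alkene.

The same reagent goes into both reactions: a nitrile oxide with a chlorine on C7, and a chain that runs from C7 through N9 to O1, with a formal positive charge on N9 and a formal negative charge on O1. The partner in both is a cyclohexene, a ring of six carbons with its double bond between C8 and C5, and C5 carries one hydrogen. The same two bonds form in each reaction: C7-C8 and O1-C5. No bond breaks outright in the drawing. C8-C5 drops to a single bond, and the triple bond C7-N9 ends up as a double bond. One group is changed. The acetyl member has a carbonyl carbon bearing a methyl on C8, and the methoxy member has an oxygen bearing a methyl on C8. That group therefore sits directly on a reacting atom, one that takes on a new bond. Each product has a new five-membered ring made of O1, N9, C7, C8 and C5, fused to the six-membered carbon ring at C8 and C5. The chlorine stays on C7, and the acetyl or methoxy group stays on C8 at the ring fusion.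

No lower barrier is named where the two lie within 1.0 kcal/mol; the two barriers have the same kind of zero: the separated molecules; every barrier below is computed at B3LYP-D3(BJ)/def2-SVP in the gas phase; both kinds of energy are computed on one set of geometries, optimised at B3LYP-D3(BJ)/def2-SVP, with the harmonic frequencies from there; a free energy here means 298.15 K and an ideal gas at 1 atm for every molecule; at the saddle point the two molecules move as one: of two molecules' translation and rotation only one molecule's is left, and the free energy counts that loss where the electronic energy does not.

In electronic energy, the acetyl member has a barrier of 2.6 kcal/mol and the methoxy member one of 6.5 kcal/mol; between the two lies a gap of 3.9 kcal/mol, the acetyl member being the lower.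

In free energy one finds a barrier of 17.7 kcal/mol for the acetyl member and of 21.1 kcal/mol for the methoxy member; between the two lies a gap of 3.4 kcal/mol, the acetyl member being the lower.

Between electronic energy and free energy the two barriers move by +15.1 kcal/mol (the acetyl member) and +14.6 kcal/mol (the methoxy member); with its sign, as the methoxy member's barrier less the acetyl member's, the gap reads +3.9 kcal/mol and then +3.4 kcal/mol: a move of 0.5 kcal/mol.

Over 781 counted pairs, made of 884 reactions of this class, a single barrier moves by a median of 13.0 kcal/mol, the gap of a pair by a median of 0.4 kcal/mol, signs left aside; eight of ten gaps stay within 0.8 kcal/mol; of the 445 pairs whose gap is called in electronic energy, the order in free energy is the same in 367, the reverse in none and too close to call in 78; the count takes in this pair too.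

Where a further pair of the class comes in, the estimate of the gap in free energy is the gap in electronic energy, to within 0.8 kcal/mol in eight cases of ten; a single barrier is another matter: its median move, 13.0 kcal/mol, is at least twice the gap's, 0.4 kcal/mol; these numbers are on the change of the kind of energy alone, not on how true the harmonic treatment is.

With 0.5 kcal/mol, the move of this pair's gap lies within the allowance of 0.8 kcal/mol; the pair's order holds: the acetyl member has the lower barrier in electronic energy and in free energy.

How often such an estimate holds was counted on some computed cases of the class; for further cases it may hold less often.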